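Look at what sits on the reacting atoms in `Fc1ccc([C@@H:4]2[CH2:2][CH:9]=[N:6]2)cc1>>Fc1ccc(/[CH:4]=[N:6]/[CH:9]=[CH2:2])cc1`: C4 carries the para-fluorophenyl group and one hydrogen, C2 is a methylene with two hydrogens, C9 carries one hydrogen, and N6 carries nothing beyond its two ring neighbours. The step drawn here, read from left to right, is a four-electron ring opening of a 1-azetine.

The reactant is a four-membered ring of three carbons and one nitrogen, with the para-fluorophenyl group as its one substituent. Going round it: C4 is bonded to C2, C2 to C9, C9 to N6 by the double bond, and N6 back to C4 by a single bond. So C4 stands between the nitrogen and the methylene, and C2 stands between C4 and the doubly bonded carbon C9. The fluorine sits para to C4 on the benzene ring, and that ring has no labelled atom other than its link to C4.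

Four bonds change. C2-C4 breaks, and nothing new joins atoms that were apart, so the ring opens to a chain running C4, N6, C9, C2. The other three stay in place with a new order: N6-C4 rises to a double bond, C9-N6 drops to a single bond, and C2-C9 rises to a double bond. Every hydrogen sits on the same carbon on both sides of the arrow. The product is an imine with a vinyl group on nitrogen, drawn with the para-fluorophenyl group and C9 trans across the N6-C4 double bond. C4 is a stereocentre in the reactant and an imine carbon in the product.

The geometries come from B3LYP-D3(BJ)/def2-SVP; the barriers, electronic energies in the gas phase, count from the reactant at its lowest located minimum. 25.5 kcal/mol at B3LYP-D3(BJ)/def2-SVP, 29.4 kcal/mol at ωB97M-V/def2-TZVP: this step's barrier moves by +3.9 kcal/mol between the two. For that change the class's median is +3.7 kcal/mol over 328 steps computed alike; eight of ten lie between +2.7 kcal/mol and +5.3 kcal/mol; this step lies inside that span. The barrier at B3LYP-D3(BJ)/def2-SVP with the class's median added came within 1.6 kcal/mol of the barrier at ωB97M-V/def2-TZVP in eight of ten or more of these steps: allow for as much on a next step of the class. On this step itself 25.5 kcal/mol with the median added gives 29.2 kcal/mol, 0.2 kcal/mol from the 29.4 kcal/mol at ωB97M-V/def2-TZVP: within that allowance.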